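`C[Si](C)(C)[C@@H:9]1[C:1](=O)[CH:4]=[C:5]1c1ccccn1`

The reactant is a four-membered ring with a carbonyl group in it. C9 carries a trimethylsilyl group and a hydrogen, C5 carries a pyridyl ring, and C1 carries the carbonyl oxygen. C4 and C5 share the ring double bond, and C1 and C5 are the two ring neighbours of C9.

The step as drawn is `C[Si](C)(C)[C@@H:9]1[C:1](=O)[CH:4]=[C:5]1c1ccccn1>>C[Si](C)(C)/[CH:9]=[C:5](/c1ccccn1)[CH:4]=[C:1]=O`.

The step drawn here, read from left to right, is an electrocyclic ring opening of a cyclobutenone to a vinylketene.

C1-C9 breaks. C4-C5 drops to a single bond, C5-C9 rises to a double bond, and C1-C4 rises to a double bond. On the right of the arrow, C1 is the central carbon of a ketene, and C9 still holds the silyl group.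

What should the structures lead one to expect? The forecaster reasoned that the silyl group on C9 would rotate inward toward the ring. That turn should raise the barrier above that of a plain cyclobutenone opening. The forecaster expected the step to run downhill, which should pull the transition state toward the reactant side. The forecaster reasoned that C1-C9 would have to stretch before the orbitals could align, and it judged that the transition state would sit near the middle. It pictured one conrotatory motion with no intermediate, so the path should have a single stage.

The bond to follow along the path is C1-C9. Energies are given in electronic energy at B3LYP-D3(BJ)/def2-SVP in the gas phase, unless something else is named, and a barrier is counted from the minimum at the reactant end of the path, and the bond orders are of Wiberg's kind, in the IAO basis.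

How long is C1-C9 on the climb? 23% into the stretch of the path in which the bonds change, the electronic energy at B3LYP-D3(BJ)/def2-SVP in the gas phase stands at 15.1 kcal/mol above the minimum at the reactant end of the path; C1-C9 is 1.84 Å long (bond order 0.73).

Where does the transition state lie? The transition state lies at 54% of the stretch of the path in which the bonds change. The blind forecast that the transition state would be central holds: judged by how far the bond change has come at the transition state, 59% (under 40% early, over 60% late), the transition state is central; the per cent of the stretch says where it lies on the way, which is another measure.

How high is the climb? The calculation gives a barrier of 25.0 kcal/mol in electronic energy above the minimum at the reactant end of the path at ωB97M-V/def2-TZVP//B3LYP-D3(BJ)/def2-SVP in the gas phase. The path's own profile carries a barrier of 23.0 kcal/mol in electronic energy above the minimum at the reactant end of the path at B3LYP-D3(BJ)/def2-SVP in the gas phase. The blind forecast of 29.0 kcal/mol for the barrier in electronic energy above the minimum at the reactant end of the path at B3LYP-D3(BJ)/def2-SVP in the gas phase was 6.0 kcal/mol too high.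

As for the shape of the path, the blind forecast that the path would run in one stage holds: the path has a single stage.

And C1-C9 past the transition state? 99% into the stretch of the path in which the bonds change, the electronic energy at B3LYP-D3(BJ)/def2-SVP in the gas phase stands at 13.7 kcal/mol above the minimum at the reactant end of the path; C1-C9 is 2.58 Å long (bond order 0.09).

The point at 99% of that stretch is not the path's end: its energy stands 11.3 kcal/mol above the minimum at the product end of the path. Between the two ends, the calculation finds a reaction energy of 2.4 kcal/mol in electronic energy between the minima at the two ends of the path at B3LYP-D3(BJ)/def2-SVP in the gas phase. At this level and between these minima, the blind forecast that the step would run downhill does not hold.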